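The bonds to make and break are read off `C[C@@H]1C[C@H:8]2[CH:7]=[N:1][C@@H:3]1[N:2]=[N:5]2>>C[C@@H]1C[CH:8]=[CH:7][N:1]=[CH:3]1.[N:5]#[N:2]`: C8-N5 and N2-C3 have to break, and no pair of atoms that starts apart ends up joined. As drawn, from left to right, this step is a retro-Diels-Alder loss of dinitrogen from the bicyclic adduct of an azine and an alkene.

Take the starting material apart atom by atom. It has two bridgehead carbons, C8 and C3, and three links of two atoms each run between them. One link is a carbon-nitrogen double bond, with C7 on C8 and N1 on C3. The second is a nitrogen-nitrogen double bond, with N5 on C8 and N2 on C3. The third is a saturated pair of carbons: a methylene group on C8 and, on C3, a ring carbon that carries a methyl group.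

Now look at what sits at the reacting atoms. C8 carries one hydrogen, and its other neighbours are N5, C7 and the methylene group. C3 also carries one hydrogen, and its other neighbours are N2, N1 and the carbon with the methyl group. The methyl group is the one substituent on the skeleton, and it stands on the carbon next to C3. The carbon next to C8 has two hydrogens. N2 and N5 carry no hydrogen and no group. C7 carries one hydrogen.

Now run the arrow. One molecule goes in and two come out. Cut C8-N5 and N2-C3, and the two nitrogens leave as `[N:5]#[N:2]`, so N5-N2 rises to a triple bond. What stays behind is `C[C@H]1[CH:3]=[N:1][CH:7]=[CH:8]C1`, a six-membered ring with one nitrogen in it. In that ring C8-C7 rises to a double bond, C3-N1 rises to a double bond, and N1-C7 drops to a single bond. C8 and C3 start as saturated carbons and end as double-bonded ones, each still holding its one hydrogen. The methylene group and the carbon with the methyl group come through as the saturated part of the new ring.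

Counted from the minimum at the reactant end of the path, the energies are electronic, at B3LYP-D3(BJ)/def2-SVP in the gas phase; how far a bond has come is measured by the share made of its change in Wiberg bond order from end to end of the path. The barrier comes to 7.7 kcal/mol, the reaction energy to -32.7 kcal/mol. At the saddle point C8-N5 measures 1.87 Å (bond order 0.55) and N2-C3 measures 1.79 Å (bond order 0.60). There the two breaking bonds have come 39% of their way on the mean; in its class, 376 steps computed alike, the median is 39% and eight of ten lie between 36% and 42%: this step lies inside that span. Halved at the median of their reaction energies, -35.3 kcal/mol, these steps show a median of 38% at the saddle points of the more downhill half and of 39% in the other half: within a point of each other: in this class the two halves do not part; this step is of the less downhill half. Three classes, computed alike and ordered by their median reaction energies, each with that median and, behind it, the median of how far the bonds have come at its saddle points: this step's class, 376 steps: -35.3 kcal/mol, 39%; a 1,3-dipolar cycloaddition of a nitrone to a thiocarbonyl group, 32 steps: -15.2 kcal/mol, 34%; a 1,3-silyl shift of an allylsilane, 181 steps: +4.2 kcal/mol, 51%. Within 3 points of the median of this step's class: there lie eight of ten or more of its steps, and so much a next step of the class has to allow for.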